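`[N-:4]=[N+:6]=[O:1].COC(=O)C[C:3]#[C:2]C`

The triple bond C3-C2 of `COC(=O)C[C:3]#[C:2]C` carries a methyl group on C2 and, on C3, a methylene group that leads to the ester group. The partner `[N-:4]=[N+:6]=[O:1]` is a chain of three atoms, with O1 at one end, N4 at the other and N6 in the middle. As drawn, the two join in `[N-:4]=[N+:6]=[O:1].COC(=O)C[C:3]#[C:2]C>>COC(=O)C[c:3]1[o:1][n:6][n:4][c:2]1C`. As drawn, from left to right, this step is a 1,3-dipolar cycloaddition of nitrous oxide to an alkyne. O1-C3 forms and N4-C2 forms, and a five-membered ring closes through C3, O1, N6, N4 and C2. In the product the methyl group stays on C2 and the methylene group stays on C3, and these two carbons are neighbours in the ring.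

What barrier should this pair meet? The forecaster reasoned that nitrous oxide was a sluggish dipole. It thought the dipole was tightly bound in its pi system, weakly polarizable and costly to bend. The alkyne was expected to offer little help. The forecaster judged its two alkyl groups to be weak donors. It argued that the methylene group would insulate the ester carbonyl from the triple bond. The forecaster concluded that this poor match would govern the barrier. For the reaction energy, the forecaster reasoned that two new bonds gained for two pi bonds lost should release energy. It expected the weak nitrogen-oxygen bond of the new ring to temper the gain. The forecaster expected the ring itself to offer limited stabilization. It also thought nitrous oxide would give up stabilization of its own on entering the ring.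

Throughout, unless the sentence names something else, read every energy as electronic energy at ωB97M-V/def2-TZVP on geometries from B3LYP-D3(BJ)/def2-SVP in the gas phase and every barrier as measured from the separated molecules. The calculation finds a barrier of 28.8 kcal/mol in electronic energy above the separated molecules at ωB97M-V/def2-TZVP//B3LYP-D3(BJ)/def2-SVP in the gas phase. The blind forecast of 28.0 kcal/mol for the barrier in electronic energy above the separated molecules at ωB97M-V/def2-TZVP//B3LYP-D3(BJ)/def2-SVP in the gas phase lies 0.8 kcal/mol under the calculated value and counts as a hit.

The same saddle point can be quoted in several kinds of energy. The zero-point correction brings a barrier of 29.5 kcal/mol in electronic energy with zero-point energy above the separated molecules at ωB97M-V/def2-TZVP//B3LYP-D3(BJ)/def2-SVP in the gas phase. The barrier, counted from the separated molecules, moves by 0.7 kcal/mol when electronic energy with zero-point energy takes the place of electronic energy at B3LYP-D3(BJ)/def2-SVP in the gas phase: the two values count as about the same. The enthalpy of activation is the energy needed to reach the saddle point from the separated molecules at constant pressure, with zero-point and thermal energy included. Here the step shows a barrier of 28.8 kcal/mol in enthalpy above the separated molecules at ωB97M-V/def2-TZVP//B3LYP-D3(BJ)/def2-SVP in the gas phase. The barrier, counted from the separated molecules, moves by 0.0 kcal/mol when enthalpy takes the place of electronic energy at B3LYP-D3(BJ)/def2-SVP in the gas phase: the two values count as about the same. The next entry is a barrier of 40.8 kcal/mol in free energy (harmonic, 1 atm) above the separated molecules at ωB97M-V/def2-TZVP//B3LYP-D3(BJ)/def2-SVP in the gas phase. The barrier, counted from the separated molecules, rises by 12.0 kcal/mol when free energy (harmonic, 1 atm) takes the place of electronic energy at B3LYP-D3(BJ)/def2-SVP in the gas phase. A different handling of the soft vibrations yields a barrier of 40.7 kcal/mol in free energy (low modes after Grimme, 1 atm) above the separated molecules at ωB97M-V/def2-TZVP//B3LYP-D3(BJ)/def2-SVP in the gas phase. The choice of standard state comes after that, and the harmonic treatment then yields a barrier of 38.9 kcal/mol in free energy (harmonic, 1 M) above the separated molecules at ωB97M-V/def2-TZVP//B3LYP-D3(BJ)/def2-SVP in the gas phase. The final entry in this series is a barrier of 38.8 kcal/mol in free energy (low modes after Grimme, 1 M) above the separated molecules at ωB97M-V/def2-TZVP//B3LYP-D3(BJ)/def2-SVP in the gas phase. The barrier, counted from the separated molecules, rises by 10.0 kcal/mol when free energy (low modes after Grimme, 1 M) takes the place of electronic energy at B3LYP-D3(BJ)/def2-SVP in the gas phase.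

The barrier can also be taken from other methods on one set of structures. Keeping the structures of the saddle point and of the minima on both sides as B3LYP-D3(BJ)/def2-SVP gave them, the barrier in electronic energy above the separated molecules in the gas phase is 23.2 kcal/mol at B3LYP-D3(BJ)/def2-SVP, 27.3 kcal/mol at M06-2X/6-31G(d), 32.2 kcal/mol at M06-2X/def2-TZVP and 28.8 kcal/mol at ωB97M-V/def2-TZVP. From B3LYP-D3(BJ)/def2-SVP to M06-2X/6-31G(d)//B3LYP-D3(BJ)/def2-SVP the barrier, counted from the separated molecules, rises by 4.1 kcal/mol; both barriers are in electronic energy in the gas phase. From B3LYP-D3(BJ)/def2-SVP to M06-2X/def2-TZVP//B3LYP-D3(BJ)/def2-SVP the barrier, counted from the separated molecules, rises by 9.0 kcal/mol; both barriers are in electronic energy in the gas phase.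

The path ends in the ring. The step has a reaction energy of -41.2 kcal/mol in electronic energy between the minima at the two ends of the path at ωB97M-V/def2-TZVP//B3LYP-D3(BJ)/def2-SVP in the gas phase. The geometry method gives a reaction energy of -38.5 kcal/mol in electronic energy between the minima at the two ends of the path at B3LYP-D3(BJ)/def2-SVP in the gas phase. The two sides also show a reaction energy of -45.7 kcal/mol in electronic energy between the separate, relaxed molecules of the two sides at ωB97M-V/def2-TZVP//B3LYP-D3(BJ)/def2-SVP in the gas phase. The blind forecast of -30.0 kcal/mol for the reaction energy in electronic energy between the separate, relaxed molecules of the two sides at ωB97M-V/def2-TZVP//B3LYP-D3(BJ)/def2-SVP in the gas phase lies 15.7 kcal/mol over the calculated value.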